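The bonds to be made and broken in `[H]/N=C(/N)[N@@H+:6]([O-:5])[CH:2]=C>>[H]/N=C(/N)[NH:6][O:5][CH:2]=C` are C2-O5 and N6-C2: what does the step do to the structure, and how high is its barrier? A carbon-oxygen bond forms and a carbon-nitrogen bond breaks: this pattern the step shares with the other members of its class, steps that start from one molecule, all from a public data set, all recomputed alike. The sorting looks at the changing bonds and at which of them share an atom, at nothing beyond in the molecule; the members hold up to 10 non-hydrogen atoms.

The reactant carries two formal charges on neighbouring atoms. N6 bears the positive charge and has four different substituents: O5, C2, one hydrogen, and a carbon that also holds a doubly bonded nitrogen and an amino group. The drawing gives N6 a defined configuration. O5 bears the negative charge and is bonded to N6 alone. C2 is the inner carbon of a vinyl group: it holds one hydrogen and a double bond to a terminal methylene carbon, and its one bond to a heteroatom goes to N6. O5 and C2 are both attached to N6 and have no bond to each other. C2 is the atom that the two changing bonds share, and the vinyl group passes from N6 to O5 in the same step. In the neutral product, the new C2-O5 bond links the vinyl group to O5, which now bears N6 and C2 and no charge, while N6 has three substituents and no charge.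

Both barriers are electronic energies in the gas phase, counted from the minimum at the reactant end of the path, on geometries from B3LYP-D3(BJ)/def2-SVP. This step's barrier is 32.0 kcal/mol at B3LYP/def2-SVP and 33.0 kcal/mol at B3LYP-D3(BJ)/def2-SVP: it moves by +1.0 kcal/mol. That move has a median of +0.8 kcal/mol in its class (145 steps computed alike) and runs from +0.2 kcal/mol to +1.2 kcal/mol in eight of ten: this step lies inside that span. What carries over to a next step computed alike is the barrier at B3LYP/def2-SVP plus the class's median, with an allowance of 0.6 kcal/mol, as an estimate of the barrier at B3LYP-D3(BJ)/def2-SVP: of the steps counted, eight of ten or more bear that out. 1.0 kcal/mol is this step's miss with nothing added, 0.2 kcal/mol its miss with the median added (32.0 kcal/mol gives 32.8 kcal/mol, against 33.0 kcal/mol at B3LYP-D3(BJ)/def2-SVP); the second is within the allowance. This step is one of the 145 steps counted.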